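`C[Si](C)(C)[C:8](C(=[OH+])[CH:3]=[CH2:1])=[CH2:4]`

When someone quotes "the barrier" of this ring closure, which number do they mean?

Begin with the bonds. C1-C4 forms, a new bond between the two methylene ends of `[CH2:1]=[CH:3]C(=[OH+])[C:8](=[CH2:4])[Si](C)(C)C`. C1-C3 drops to a single bond, and so do C8-C4 and the carbon-oxygen bond, while the bond from C8 to the carbonyl carbon rises to a double bond. The whole step is `C[Si](C)(C)[C:8](C(=[OH+])[CH:3]=[CH2:1])=[CH2:4]>>C[Si](C)(C)[C:8]1=C(O)[CH+:3][CH2:1][CH2:4]1`. C8 carries the trimethylsilyl group throughout. The product `C[Si](C)(C)[C:8]1=C(O)[CH+:3][CH2:1][CH2:4]1` holds a five-membered ring. In the drawn reactant the positive charge stands on the oxygen, and in the drawn product it stands on C3.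

One saddle point lies between these two structures, and yet it can be quoted as several numbers. Which kind of energy is being quoted? From where is it counted? How far does each number lie from the bare electronic value?

We need a reference to begin with. Barriers are counted from the reactant at its lowest located minimum; unless something else is named they are given in electronic energy, in the gas phase, at ωB97M-V/def2-TZVP//B3LYP-D3(BJ)/def2-SVP. The bare electronic energy is the place to start: for this ring closure the calculation finds a barrier in electronic energy above the reactant at its lowest located minimum at ωB97M-V/def2-TZVP//B3LYP-D3(BJ)/def2-SVP in the gas phase that comes to 14.8 kcal/mol.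

Zero-point energy is the vibrational energy that a molecule retains even in its lowest state. With that term included, the climb is a barrier in electronic energy with zero-point energy above the reactant at its lowest located minimum at ωB97M-V/def2-TZVP//B3LYP-D3(BJ)/def2-SVP in the gas phase that comes to 14.1 kcal/mol.

Enthalpy is the next kind of energy to ask about. Here the computed value is a barrier in enthalpy above the reactant at its lowest located minimum at ωB97M-V/def2-TZVP//B3LYP-D3(BJ)/def2-SVP in the gas phase that comes to 13.5 kcal/mol. Going from electronic energy to enthalpy at B3LYP-D3(BJ)/def2-SVP in the gas phase lowers the barrier, counted from the reactant at its lowest located minimum, by 1.3 kcal/mol.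

What about free energy? The calculation arrives at a barrier in free energy (harmonic, 1 atm) above the reactant at its lowest located minimum at ωB97M-V/def2-TZVP//B3LYP-D3(BJ)/def2-SVP in the gas phase that comes to 14.8 kcal/mol. Going from electronic energy to free energy (harmonic, 1 atm) at B3LYP-D3(BJ)/def2-SVP in the gas phase moves the barrier, counted from the reactant at its lowest located minimum, by 0.1 kcal/mol, which counts as about the same.

How does the treatment of the low modes enter? With the Grimme treatment the value is a barrier in free energy (low modes after Grimme, 1 atm) above the reactant at its lowest located minimum at ωB97M-V/def2-TZVP//B3LYP-D3(BJ)/def2-SVP in the gas phase that comes to 14.6 kcal/mol.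

Then there is the standard state, and a change of it gives a barrier in free energy (harmonic, 1 M) above the reactant at its lowest located minimum at ωB97M-V/def2-TZVP//B3LYP-D3(BJ)/def2-SVP in the gas phase that comes to 14.8 kcal/mol. The Grimme treatment at that standard state gives a barrier in free energy (low modes after Grimme, 1 M) above the reactant at its lowest located minimum at ωB97M-V/def2-TZVP//B3LYP-D3(BJ)/def2-SVP in the gas phase that comes to 14.6 kcal/mol.

One question remains: from where is the barrier counted? This step starts from one molecule, so no complex of two partners enters. The path has a minimum at its reactant end, and that minimum is a starting point of its own. Counted from it, the calculation has a barrier in electronic energy above the minimum at the reactant end of the path at ωB97M-V/def2-TZVP//B3LYP-D3(BJ)/def2-SVP in the gas phase that comes to 14.8 kcal/mol.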